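On seeing the two structures, the forecaster thought of a ring before anything else. The step as drawn is `COC(OC)[C:8]#[N+:3][S-:6].C[C:4]#[C:5]C=O>>COC(OC)[c:8]1[n:3][s:6][c:5](C=O)[c:4]1C`. As drawn, from left to right, this step is a 1,3-dipolar cycloaddition of a nitrile sulfide to an alkyne. Partner A is `COC([C:8]#[N+:3][S-:6])OC`, which bears N3, S6 and C8, and partner B is `C[C:4]#[C:5]C=O`, which bears C4 and C5.

In partner A a chain runs from C8 through N3 to S6, and C8 also carries the carbon with the two methoxy groups. In partner B a triple bond joins C4 and C5; C4 carries a methyl group and C5 carries the aldehyde. The product is a five-membered ring of C8, N3, S6, C5 and C4, and it keeps all three of those groups. Two bonds form, C8-C4 and S6-C5. Both triple bonds of the starting pair, C8-N3 and C4-C5, end up inside that ring.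

The forecaster reasoned that closing this ring would release a great deal of energy. It concluded that the transition state should therefore come early, with both forming bonds still long. It expected the sulfur contact to be the longer of the two, since sulfur is the bigger atom. C8-C4 would then be the tighter contact of the pair. For the barrier, the forecaster judged that partner A should be a reactive dipole and partner B an activated alkyne, so that the electronic part should be modest. Bringing two molecules together should still cost entropy, and that cost would lift the barrier in free energy above the electronic one.

Start with the carbon-carbon contact. The optimised structure has C8-C4 measuring 2.47 Å at the transition state; the forecast of 2.30 Å for C8-C4 was 0.17 Å too short. On the sulfur side, the same structure shows S6-C5 measuring 2.63 Å; the forecast of 2.55 Å for S6-C5 was 0.08 Å too short, which counts as a hit. The finished ring has C8-C4 measuring 1.44 Å at the product end of the path and S6-C5 measuring 1.74 Å.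

Lengths place the atoms, and the bonding needs a measure of its own. For that, by bond order is meant the Wiberg bond order in the IAO basis, by charge the IAO charge, at B3LYP-D3(BJ)/def2-SVP. On this measure the saddle point carries a C8-C4 bond order of 0.18 at the transition state and an S6-C5 bond order of 0.21. The two old multiple bonds stand at a C8-N3 bond order of 2.23 and a C4-C5 bond order of 2.48. How far have the forming bonds come on the way to the product? C8-C4 has made 14% of its change in bond order, and S6-C5 has made 18% of its change in bond order. On average the two forming bonds stand at 16% of their change in bond order. The blind forecast that the transition state would be early holds: the transition state is early.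

The shape of the path comes next. The path has a single stage, and at the transition state, S6-C5 and C8-C4 are about equally far along. The pair of contacts shows a synchronicity of 0.89 at the transition state.

What has happened to the charge by this point? Take sulfur first. The path opens with S6 with a charge of -0.10 e at the reactant end of the path and reaches S6 with a charge of 0.09 e at the transition state. The carbon facing it opens with C5 with a charge of -0.13 e at the reactant end of the path and reaches C5 with a charge of -0.14 e at the transition state. On the carbon-carbon contact, the path opens with C8 with a charge of 0.08 e at the reactant end of the path and reaches C8 with a charge of 0.06 e at the transition state. Its partner atom opens with C4 with a charge of 0.05 e at the reactant end of the path and reaches C4 with a charge of -0.01 e at the transition state. Between the two molecules, partner A has given up 0.08 e of charge at the transition state, and partner B has taken up 0.08 e of charge at the transition state.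

Which way do the frontier orbitals lie? Partner A brings the HOMO of partner A at -6.0 eV at B3LYP-D3(BJ)/def2-SVP and the LUMO of partner A at -0.6 eV at B3LYP-D3(BJ)/def2-SVP. Partner B brings the HOMO of partner B at -7.4 eV at B3LYP-D3(BJ)/def2-SVP and the LUMO of partner B at -1.8 eV at B3LYP-D3(BJ)/def2-SVP. Across the pair, the gap from the HOMO of partner B to the LUMO of partner A at B3LYP-D3(BJ)/def2-SVP, 6.7 eV, is larger than the gap from the HOMO of partner A to the LUMO of partner B at B3LYP-D3(BJ)/def2-SVP, 4.2 eV.

That leaves the energies, and with them the climb itself. For the energies of this step, the level is ωB97M-V/def2-TZVP//B3LYP-D3(BJ)/def2-SVP in the gas phase and the energies are given in free energy (low modes after Grimme, 1 M), unless something else is named; a barrier is counted from the separated molecules. The whole conversion comes out at a reaction energy in free energy (low modes after Grimme, 1 M) between the separate, relaxed molecules of the two sides at ωB97M-V/def2-TZVP//B3LYP-D3(BJ)/def2-SVP in the gas phase that comes to -73.5 kcal/mol.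

What does it cost to bring the two molecules into the shape of the transition state, and what comes back from their contact? The electronic distortion energy of partner A at B3LYP-D3(BJ)/def2-SVP in the gas phase, 10.4 kcal/mol, is larger than that of partner B, 8.1 kcal/mol. The 10.4 kcal/mol of electronic energy to distort partner A, the 8.1 kcal/mol of electronic energy to distort partner B and the electronic interaction energy of -15.0 kcal/mol between them add up to the barrier of 3.5 kcal/mol in electronic energy above the separated molecules at B3LYP-D3(BJ)/def2-SVP in the gas phase.

The step then faces a barrier in free energy (low modes after Grimme, 1 M) above the separated molecules at ωB97M-V/def2-TZVP//B3LYP-D3(BJ)/def2-SVP in the gas phase that comes to 22.1 kcal/mol. The blind forecast of 21.0 kcal/mol for the barrier in free energy (low modes after Grimme, 1 M) above the separated molecules at ωB97M-V/def2-TZVP//B3LYP-D3(BJ)/def2-SVP in the gas phase was 1.1 kcal/mol too low, which counts as a hit.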